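Look at the drawn structures with me before anything else: `O=C1N2[C@H](SCC(=C2C(O)=O)C[CH:7]=[CH2:8])[C@@H]1NC([C@H](N)c1ccc(O)cc1)=O.C1C([C:6]#[N+:5][O-:9])CCCC1>>C1(CCCCC1)[C:6]1[CH2:8][C@@H:7](CC2CS[C@H]3N(C=2C(O)=O)C(=O)[C@H]3NC([C@H](N)c2ccc(O)cc2)=O)[O:9][N:5]=1`. On the left you have the substrate, a fused ring system with an amide, an amine, a phenol and a carboxylic acid, and a side chain carrying a double bond between C7 and C8. A methylene group joins C7 to the ring. Beside it stands the cyclohexyl nitrile oxide, where C6 bears the cyclohexyl ring and a triple bond to N5, and N5 bears O9. N5 carries the formal plus charge and O9 the formal minus. What must change? C8-C6 forms and C7-O9 forms. On the right, the product holds a new five-membered ring, and in that ring C6 is doubly bonded to N5 and C7-C8 has become a single bond. The drawing shows a cycloaddition of a nitrile oxide to a terminal alkene.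

What can you say from these structures? Here is a blind forecast. The forecaster was shown the structures, the bonds that change, the method and the questions, and no number. The forecaster reasoned that the methylene group would insulate the alkene from the conjugated system of the ring. It reasoned that the alkene would get no direct electronic help from the polar groups. The forecaster expected the bending of the dipole at N5 and C6 to be the main cost. The forecaster judged that the approach would stay easy, since the cyclohexyl group would face the unsubstituted C8. The forecaster argued that the amine, acid, amide and phenol groups could hold the dipole's oxygen. It inferred that some of that binding must be lost to reach the alkene, and that this loss would raise the barrier. And the two new bonds? The forecaster reasoned that the carbon orbitals would overlap better, and that C6 would bear a large coefficient. It expected C8-C6 to be the shorter distance at the transition state, and C7-O9 the longer.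

Now to the calculation. Before any energy, you need its terms: values are gas-phase electronic energy, counted from the complex of both partners. The source of the geometries and energies is OrbMol v2, a neural network potential. The potential aims to copy ωB97M-V/def2-TZVPD. A small network trained on related steps at the potential's target DFT level corrected geometries and energies alike.

What separates the two sides of the step? The calculation comes to a reaction energy of -45.6 kcal/mol from one end of the path to the other. And the climb? It comes out as a 16.6 kcal/mol barrier. The blind forecast of 16.0 kcal/mol for the barrier was 0.6 kcal/mol too low. One conformer and arrangement of the partners was followed, and a lower one may exist.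

Now the bonds. GFN2-xTB yielded the Wiberg bond orders and the charges. What do you find for the two bonds that form? The saddle point shows a C8-C6 bond order of 0.26 at the saddle beside a C7-O9 bond order of 0.18. And the bonds that the reactants bring with them? Here the computed structure has a C8-C7 bond order of 1.69 at the saddle point, a C6-N5 bond order of 2.11 and an N5-O9 bond order of 1.34.

How long are the new bonds in the finished ring? The optimised product has a C8-C6 separation of 1.51 Å at the product end and C7-O9 at 1.45 Å in the path's last minimum. Last come the distances at the saddle point. For the carbon-carbon contact, you read C8-C6 at 2.19 Å in the transition state. The guess of 2.22 Å for C8-C6 turned out 0.03 Å too long. Turn to the carbon-oxygen contact, and the saddle point has C7-O9 at 2.29 Å at the saddle point. The forecast of 2.40 Å for C7-O9 turned out 0.11 Å too long.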